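A: Begin with what the forecaster could see. It had the two drawn structures, the list of bonds that change, the level and the medium. It saw no energy, no length and no bond order from the calculation.

B: Then let us read the same drawings. What is the reactant?

A: The reactant is `Fc1cc(F)cc([C@H]2C=CC=CC2)c1`, with labels `Fc1cc(F)cc([C@@H:9]2C[CH:1]=[CH:2][CH:3]=[CH:6]2)c1`. A cyclohexadiene ring carries a difluorophenyl group on C9, and C9 also bears H9. From C9 the ring runs through C6, C3 and C2 to C1.

B: And the product?

A: The product is `Fc1cc(F)cc([C:9]2=[CH:6][CH:3]=[CH:2][CH2:1]C2)c1`. H9-C9 breaks and H9-C1 forms. C9-C6 rises to a double bond, C6-C3 drops to a single bond, C3-C2 rises to a double bond and C2-C1 drops to a single bond. The hydrogen ends up on C1, and C9 is now an unsaturated carbon joined directly to the aryl ring.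

B: How did the forecaster get from that to a barrier?

A: The forecaster reasoned that the new diene would be conjugated with the aryl ring, so that the product should lie below the reactant. It thought that the six-membered ring keeps the two carbons apart, so that such a shift should be intrinsically slow. The forecaster argued that the favourable energy balance and the aryl group next to the departing hydrogen should pull the barrier down from that of an unsubstituted ring.

B: What about the shape of the transition state?

A: The forecaster pictured the hydrogen shared between the two carbons. Because the product side was thought to be favoured, it expected the saddle point to come before the midpoint. The breaking bond should then be stretched by a smaller amount than the forming bond is still away from its final length, and the forecaster concluded that the transition state would be early.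

B: Good. Geometry before energy. Where does the hydrogen start and end?

A: The optimised minima have an H9-C9 distance of 1.11 Å at the reactant end of the path and an H9-C1 distance of 1.11 Å at the product end of the path.

B: What does the saddle point look like, taking the breaking bond for a start?

A: There the calculation finds an H9-C9 distance of 1.51 Å at the transition state. The forecast of 1.38 Å for H9-C9 came out 0.13 Å too short, which counts as a hit.

B: Now the new bond.

A: The same structure shows an H9-C1 distance of 1.54 Å. On this second distance, the forecast of 1.47 Å for H9-C1 came out 0.07 Å too short, which counts as a hit.

B: Is it a proper saddle point, and what moves in it?

A: It has a single imaginary frequency of 1489i cm-1. Within that mode, H9-C9 makes up 53% of the stretching of the two forming and breaking bonds in the imaginary mode, and H9-C1 makes up 47% of the stretching of the two forming and breaking bonds in the imaginary mode.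

B: Lengths are one measure. How far have the bonds come electronically?

A: A word on definitions: the bond orders are of Wiberg's kind, in the IAO basis and the charges are IAO charges, at B3LYP-D3(BJ)/def2-SVP. By that measure, H9-C9 has made 53% of its change in bond order at the transition state, and H9-C1 has made 45% of its change in bond order.

B: What do the carbon-carbon bonds of the ring look like at that point?

A: The saddle point carries a bond order of 1.31 for C9-C6, a bond order of 1.49 for C6-C3 and a bond order of 1.41 for C3-C2. The calculation adds a bond order of 1.42 for C2-C1 and a synchronicity of 0.92 at the transition state.

B: Does the path show more than one event?

A: The path has a single stage. As an overall figure, the two forming and breaking bonds have made 49% of their change in bond order on average at the transition state.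

B: That brings us to where the saddle point sits along the path.

A: As to its position, the blind forecast that the transition state would be early does not hold: the saddle point is central.

B: Now the energies. What is the convention?

A: For everything that comes next, barriers are counted from the minimum at the reactant end of the path; unless something else is named they are given in electronic energy, in the gas phase, at ωB97M-V/def2-TZVP//B3LYP-D3(BJ)/def2-SVP. The two ends of the path are linked by a reaction energy in electronic energy between the minima at the two ends of the path at ωB97M-V/def2-TZVP//B3LYP-D3(BJ)/def2-SVP in the gas phase that comes to -3.4 kcal/mol.

B: Does the medium matter for the climb?

A: Going from the gas phase to a conductor-like polarizable continuum model of toluene at B3LYP-D3(BJ)/def2-SVP, in electronic energy, moves the barrier, counted from the reactant at its lowest located minimum, by 0.0 kcal/mol, which counts as about the same. Going from the gas phase to a conductor-like polarizable continuum model of acetonitrile at B3LYP-D3(BJ)/def2-SVP, in electronic energy, moves the barrier, counted from the reactant at its lowest located minimum, by 0.1 kcal/mol, which counts as about the same.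

B: How high is the barrier itself?

A: The functional used for the geometry yields a barrier of 38.6 kcal/mol in electronic energy above the minimum at the reactant end of the path at B3LYP-D3(BJ)/def2-SVP in the gas phase. The reference treatment leads to a barrier of 41.2 kcal/mol in electronic energy above the minimum at the reactant end of the path at ωB97M-V/def2-TZVP//B3LYP-D3(BJ)/def2-SVP in the gas phase.

B: How does that compare with the blind figure?

A: The blind forecast of 32.0 kcal/mol for the barrier in electronic energy above the minimum at the reactant end of the path at ωB97M-V/def2-TZVP//B3LYP-D3(BJ)/def2-SVP in the gas phase came out 9.2 kcal/mol too low.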